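Cyano, methoxy and methyl groups sit on or next to the reacting atoms of this reaction: `C/[N+:6]([CH2-:4])=[CH:8]\C#N.CO[C:3](C)=[CH2:9]>>CO[C@@:3]1(C)[CH2:4][N:6](C)[C@@H:8](C#N)[CH2:9]1`. The step drawn here, read from left to right, is a 1,3-dipolar cycloaddition of an azomethine ylide to an alkene.

What is each molecule? The azomethine ylide is `C/[N+:6]([CH2-:4])=[CH:8]\C#N`. Its middle atom N6 carries a positive formal charge and a methyl group. C4 is a methylene end with a negative formal charge. C8 bears one hydrogen and the cyano group, and a double bond joins it to N6. The alkene is `CO[C:3](C)=[CH2:9]`. C3 bears a methoxy group and a methyl group, and C9 is the methylene end of the double bond C9-C3.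

Which bonds change? C8-C9 forms, joining the carbon with the cyano group to the methylene end of the alkene. C4-C3 forms, joining the methylene end of the ylide to the carbon with the methoxy group. C9-C3 drops to a single bond.

What is new in the product? The product `CO[C@:3]1(C)[CH2:9][C@H:8](C#N)[N:6](C)[CH2:4]1` contains a new ring of five atoms, one of them nitrogen. N6 now has three single bonds and no formal charge, and C3 and C8 are stereocentres.

Counted from the separated molecules: electronic energies, gas phase, geometries from B3LYP-D3(BJ)/def2-SVP throughout. At B3LYP-D3(BJ)/def2-SVP this step's barrier is 6.6 kcal/mol, at B3LYP-D3(BJ)/def2-TZVP 10.5 kcal/mol: a move by +3.9 kcal/mol. The class's own record, 61 steps computed alike: a median move of +3.4 kcal/mol, eight of ten from +2.9 kcal/mol to +4.0 kcal/mol: this step lies inside that span. Take the barrier at B3LYP-D3(BJ)/def2-SVP of a next step computed alike and add the median of its class; the barrier at B3LYP-D3(BJ)/def2-TZVP should lie within 0.6 kcal/mol of that: of the steps counted, eight of ten or more bear that out. Taken as it is, this step's barrier at B3LYP-D3(BJ)/def2-SVP misses the one at B3LYP-D3(BJ)/def2-TZVP by 3.9 kcal/mol; with the median added the sum reads 10.0 kcal/mol and misses by 0.5 kcal/mol: within the allowance. The 61 steps counted include this step.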